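Start at the reactant end of the path, with every bond still as drawn on the left of this scheme: `O=[C:3]=[C:1](F)F.COC(C)(C)[C:9]#[CH:7]>>COC(C)(C)[C:9]1=[CH:7][C:3](=O)[C:1]1(F)F`. The step drawn here, read from left to right, is a [2+2] cycloaddition of a ketene with an alkyne to a cyclobutenone. One partner is `O=[C:3]=[C:1](F)F`: C3 carries the oxygen, C1 carries both fluorines, and C1 and C3 are joined by a double bond. The other partner is `COC(C)(C)[C:9]#[CH:7]`: C7 is the terminal carbon and bears the hydrogen, C9 is the inner carbon of the triple bond, and C9 is attached to a carbon carrying two methyl groups and a methoxy group.

Two bonds form, C1-C9 and C3-C7. C1-C3 drops to a single bond. C7-C9 is triple on the left and drawn double on the right. The drawn product `COC(C)(C)[C:9]1=[CH:7][C:3](=O)[C:1]1(F)F` holds a four-membered ring. Going around that ring in the labelled structure: C9, C7, C3, C1 and back to C9, with the oxygen on C3, the two fluorines on C1, and the methoxy-bearing carbon on C9 outside the ring.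

Conventions, so I keep them straight: the level is B3LYP-D3(BJ)/def2-SVP in the gas phase, the energies are given in electronic energy and a barrier is counted from the complex of the two partners, unless something else is named. Also, by bond order is meant the Wiberg bond order in the IAO basis, by charge the IAO charge.

Where on the path does the transition state lie? The transition state lies at 17% of the stretch of the path in which the bonds change. Look at C3-C7 and C1-C9 at that spot. Once 17% of the stretch of the path in which the bonds change lies behind, the electronic energy at B3LYP-D3(BJ)/def2-SVP in the gas phase has come to 6.1 kcal/mol above the complex of the two partners; C1-C9 measures 2.86 Å (bond order 0.07), C3-C7 measures 1.97 Å (0.35). How far have the bond changes come there? Judged by how far the bond changes have come at the transition state, 20% on average (under 40% early, over 60% late), the transition state is early; the per cent of the stretch says where it lies on the way, which is another measure. How high is the barrier? It comes to a 6.1 kcal/mol barrier above the complex of the two partners, in electronic energy at B3LYP-D3(BJ)/def2-SVP in the gas phase. Beside it stands an 8.9 kcal/mol barrier above the complex of the two partners, in electronic energy at ωB97M-V/def2-TZVP//B3LYP-D3(BJ)/def2-SVP in the gas phase.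

Do C3-C7 and C1-C9 change together or one after the other? Along the path C3-C7 changes before C1-C9. For each bond on its own, C3-C7 reaches half of its change at 22% of the stretch of the path in which the bonds change, and C1-C9 reaches half of its change at 63% of that stretch. The path runs in two stages through a single transition state, with no minimum between them.

Next look at C1-C9, which links the fluorine-bearing C1 to C9, with C3-C7 beside it. Once 75% of the stretch of the path in which the bonds change lies behind, the electronic energy at B3LYP-D3(BJ)/def2-SVP in the gas phase has come to 15.9 kcal/mol below the complex of the two partners; C1-C9 measures 2.06 Å (bond order 0.63), C3-C7 measures 1.50 Å (0.95). The path goes on beyond the point at 75% of that stretch: the energy there is still 54.5 kcal/mol above the minimum at the product end of the path. The calculation gives a -70.4 kcal/mol reaction energy between the minima at the two ends of the path, in electronic energy at B3LYP-D3(BJ)/def2-SVP in the gas phase.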